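Notes on the pyranone `O=c1[cH:3][c:8](C(F)(F)F)[cH:4][cH:7]o1` and the ynone `[CH:1]#[C:5]C(C)=O`. In the pyranone, C7 carries the ring oxygen and C3 sits next to the lactone carbonyl carbon. C8, joined to C3 and C4, bears the trifluoromethyl group. In the ynone, C5 carries the acetyl group and C1 carries only a hydrogen. Two bonds form, C3-C5 and C7-C1, and the lactone stays in the product as a bridge. C5-C1 goes from triple to double, and C8-C4 rises to a double bond.

What to expect from this? From the structures one would expect the acetyl group to make the ynone a good partner. The forecaster judged the pyranone a poor partner because its ring oxygen, lactone carbonyl and trifluoromethyl group should drain its density. It reasoned that the ring would have to give up its stabilisation to reach both alkyne carbons, and that the linear alkyne carbons would have to bend. The forecaster concluded that the frontier-orbital gap would not be small. For the overall reaction, the forecaster reasoned that turning two pi bonds into two sigma bonds should release plenty of energy. It thought that the lactone bridge and the lost pyranone conjugation should pay part of that back. It judged that the net release should be clear but not enormous.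

For everything below, energies are given in electronic energy at ωB97M-V/def2-TZVP//B3LYP-D3(BJ)/def2-SVP in the gas phase, unless something else is named, and a barrier is counted from the separated molecules. The saddle point stands at a barrier of 18.8 kcal/mol in electronic energy above the separated molecules at ωB97M-V/def2-TZVP//B3LYP-D3(BJ)/def2-SVP in the gas phase. The blind forecast of 26.0 kcal/mol for the barrier in electronic energy above the separated molecules at ωB97M-V/def2-TZVP//B3LYP-D3(BJ)/def2-SVP in the gas phase lies 7.2 kcal/mol over the calculated value.

Now the other kinds of energy. Zero-point energy is the vibrational energy that a molecule keeps even at absolute zero. With that term included, the saddle point stands at a barrier of 19.6 kcal/mol in electronic energy with zero-point energy above the separated molecules at ωB97M-V/def2-TZVP//B3LYP-D3(BJ)/def2-SVP in the gas phase. Going from electronic energy to electronic energy with zero-point energy at B3LYP-D3(BJ)/def2-SVP in the gas phase moves the barrier, counted from the separated molecules, by 0.8 kcal/mol, which counts as about the same. Enthalpy comes next, with a barrier of 19.2 kcal/mol in enthalpy above the separated molecules at ωB97M-V/def2-TZVP//B3LYP-D3(BJ)/def2-SVP in the gas phase. Going from electronic energy to enthalpy at B3LYP-D3(BJ)/def2-SVP in the gas phase moves the barrier, counted from the separated molecules, by 0.4 kcal/mol, which counts as about the same. Free energy is the next kind. Going from electronic energy to free energy (harmonic, 1 atm) at B3LYP-D3(BJ)/def2-SVP in the gas phase raises the barrier, counted from the separated molecules, by 13.1 kcal/mol, which leaves a barrier of 31.9 kcal/mol in free energy (harmonic, 1 atm) above the separated molecules at ωB97M-V/def2-TZVP//B3LYP-D3(BJ)/def2-SVP in the gas phase. Treating the low modes after Grimme gives a barrier of 33.2 kcal/mol in free energy (low modes after Grimme, 1 atm) above the separated molecules at ωB97M-V/def2-TZVP//B3LYP-D3(BJ)/def2-SVP in the gas phase. With the standard state changed, the harmonic treatment stands at a barrier of 30.0 kcal/mol in free energy (harmonic, 1 M) above the separated molecules at ωB97M-V/def2-TZVP//B3LYP-D3(BJ)/def2-SVP in the gas phase, and the Grimme treatment stands at a barrier of 31.3 kcal/mol in free energy (low modes after Grimme, 1 M) above the separated molecules at ωB97M-V/def2-TZVP//B3LYP-D3(BJ)/def2-SVP in the gas phase.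

Now the starting point of the count. The saddle point then stands at a barrier of 24.5 kcal/mol in electronic energy above the complex of the two partners at ωB97M-V/def2-TZVP//B3LYP-D3(BJ)/def2-SVP in the gas phase. The free-energy count comes to a barrier of 26.5 kcal/mol in free energy (harmonic, 1 atm) above the complex of the two partners at ωB97M-V/def2-TZVP//B3LYP-D3(BJ)/def2-SVP in the gas phase. Counted from the complex of the two partners the barrier in electronic energy at B3LYP-D3(BJ)/def2-SVP in the gas phase is 7.8 kcal/mol higher than counted from the separated molecules. One caution: in a basis of this size each partner borrows the other's basis functions once the two are close, which lowers the complex and the transition state by a few kcal/mol against the separated molecules (basis-set superposition).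

Last comes the whole reaction, with a reaction energy in electronic energy between the separate, relaxed molecules of the two sides at ωB97M-V/def2-TZVP//B3LYP-D3(BJ)/def2-SVP in the gas phase that comes to -44.3 kcal/mol. As to this overall energy change, the blind forecast of -22.0 kcal/mol for the reaction energy in electronic energy between the separate, relaxed molecules of the two sides at ωB97M-V/def2-TZVP//B3LYP-D3(BJ)/def2-SVP in the gas phase lies 22.3 kcal/mol over the calculated value.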